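We put the step on the board: `CC(=O)[CH:5]=[N+:9]=[N-:8].COC(OC)[C:2](C)=[CH2:6]>>COC(OC)[C@@:2]1(C)[N:8]=[N:9][C@@H:5](C(C)=O)[CH2:6]1`. On the left, C5 carries one hydrogen and an acetyl group, and it is the carbon end of the chain C5, N9, N8. As drawn, N9 carries the positive formal charge and N8 the negative one. In the other molecule, C6 is a methylene end, while C2 carries a methyl group and a dimethoxymethyl group. Partner A is `CC(=O)[CH:5]=[N+:9]=[N-:8]`, which bears C5, N8 and N9, and partner B is `[CH2:6]=[C:2](C)C(OC)OC`, which bears C2 and C6. As drawn, from left to right, this step is a 1,3-dipolar cycloaddition of a diazo compound to an alkene.

Reading across the arrow, C5 bonds to C6 and N8 bonds to C2, so two bonds form and a ring of five atoms closes, with C2, N8, N9, C5 and C6 as its members. C5-N9 drops to a single bond, and C6-C2 drops to a single bond. Several things are open for us now. How far has each new bond come at the transition state? Where does that point lie between reactant and product? Which partner gives electrons? What does it cost to bend each partner into shape? How high is the barrier, and where does the step end?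

We begin with geometry. The saddle point shows C5-C6 at 2.22 Å and N8-C2 at 2.22 Å at the transition state. In the product we find C5-C6 measuring 1.55 Å at the product end of the path and N8-C2 measuring 1.50 Å. To go on, we fix our terms: bond orders are Wiberg bond orders in the IAO basis and charges are IAO charges, at B3LYP-D3(BJ)/def2-SVP. Now for progress: C5-C6 stands at 37% of its change in bond order at the transition state, and N8-C2 stands at 32% of its change in bond order. At the transition state, C5-C6 and N8-C2 are about equally far along, with a synchronicity of 0.93 at the transition state. This is an early transition state, and the path runs in one stage. Among the bonds present from the start, the optimised structure has a bond order of 1.24 for C5-N9 at the transition state, a bond order of 1.52 for C6-C2 and a bond order of 2.26 for N9-N8.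

Next, the electrons. The saddle point holds a net charge of 0.01 e on partner A at the transition state and a net charge of -0.01 e on partner B at the transition state. The atom with the acetyl group, C5, shows a charge of -0.27 e on C5 at the reactant end of the path and a charge of -0.16 e on C5 at the transition state. Turning to the frontier orbitals of the two partners, the gap from the HOMO of partner A to the LUMO of partner B at B3LYP-D3(BJ)/def2-SVP, 7.1 eV, is larger than the gap from the HOMO of partner B to the LUMO of partner A at B3LYP-D3(BJ)/def2-SVP, 4.8 eV.

We come to energies, and one convention covers them: what follows is free energy (harmonic, 1 atm) at ωB97M-V/def2-TZVP on geometries from B3LYP-D3(BJ)/def2-SVP in the gas phase, with each barrier counted from the separated molecules, wherever nothing else is named. For the height of the step, the calculation gives a barrier that comes to 30.9 kcal/mol above the separated molecules, in free energy (harmonic, 1 atm) at ωB97M-V/def2-TZVP//B3LYP-D3(BJ)/def2-SVP in the gas phase. We can open up the climb by asking what the bending costs and what the contact between the bent partners returns. The 23.1 kcal/mol of electronic energy to distort partner A, the 8.6 kcal/mol of electronic energy to distort partner B and the electronic interaction energy of -20.5 kcal/mol between them add up to the barrier of 11.2 kcal/mol in electronic energy above the separated molecules at B3LYP-D3(BJ)/def2-SVP in the gas phase. Where does the step end? It closes with a reaction energy of -16.1 kcal/mol between the separate, relaxed molecules of the two sides, in free energy (harmonic, 1 atm) at ωB97M-V/def2-TZVP//B3LYP-D3(BJ)/def2-SVP in the gas phase.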